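Let us start with what is drawn, `C[CH:9]1[C:5](=O)[C:3](N)=[C:4]1O`. We have a ring of four carbons. C9 carries a methyl group and one hydrogen. C5 is the carbonyl carbon of the ring. C3 carries the amino group, C4 the hydroxyl group, and these two are joined by the ring's double bond. C9 is the only saturated ring atom, and it sits between the carbonyl carbon and the hydroxyl-bearing carbon.

Now the product, `C/[CH:9]=[C:4](\O)[C:3](N)=[C:5]=O`. The ring is gone and we have an open chain of the same four carbons. C9-C5 breaks. C9-C4 rises to a double bond. C4-C3 drops to a single bond. C5-C3 rises to a double bond, so C5 ends with two double bonds, one to oxygen and one to C3. One sigma bond is given up and the pi bonds move around the four reacting atoms.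

What do we want to know? How stretched is the breaking bond at the saddle point, and have the three other bonds already responded? Does the path pause anywhere along the way? On that last point, the path runs in one stage.

We take the geometry at B3LYP-D3(BJ)/def2-SVP in the gas phase. The ring starts with a C9-C5 distance of 1.57 Å at the reactant end of the path, and the saddle point shows a C9-C5 distance of 2.20 Å at the transition state. What is left of that bond there? The calculation gives a Wiberg bond order (IAO basis) of 0.37 for C9-C5, and C9-C5 has come 62% of the way from its reactant to its product Wiberg bond order.

What about the other three? We find a Wiberg bond order (IAO basis) of 1.31 for C9-C4, a Wiberg bond order (IAO basis) of 1.31 for C5-C3 and a Wiberg bond order (IAO basis) of 1.26 for C4-C3.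

Does the cleavage push charge onto one of the two separating carbons? For the methyl-bearing carbon this level gives an IAO charge of -0.17 e on C9 at the reactant end of the path and an IAO charge of -0.27 e on C9 at the transition state. For the carbonyl carbon it gives an IAO charge of 0.35 e on C5 at the reactant end of the path and an IAO charge of 0.36 e on C5 at the transition state.

Where does this leave the saddle point along the path? By the bond orders, this is a late transition state.

Only now the energies. What does opening the ring cost, and where does the open chain end up? At this level the step has a barrier of 26.0 kcal/mol in electronic energy above the minimum at the reactant end of the path, and it ends with a reaction energy of 11.0 kcal/mol in electronic energy.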